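I start with what is drawn: `Clc1cccc(C[C:4]#[CH:1])c1.Cl[B:7](Cl)[Cl:5]>>Clc1cccc(C/[C:4](=[CH:1]/[B:7](Cl)Cl)[Cl:5])c1`. On the left, C1 is the alkyne end that carries a hydrogen. C4 is the inner alkyne carbon. It carries a methylene group, and that methylene links to a six-membered ring with a chlorine in the meta position. B7 is the boron of the second molecule, with three chlorines on it, and Cl5 is one of those three. On the right, C1 keeps its hydrogen and now holds B7, which keeps two chlorines. C4 holds Cl5 and the methylene group. Two bonds form: C1-B7 and C4-Cl5. One breaks: B7-Cl5. C1-C4 is drawn triple on the left and double on the right. The ring and its chlorine are drawn alike on both sides.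

The step drawn here, read from left to right, is a haloboration of an alkyne, boron and the halogen adding to one side over four centres.

That gives me the step. Now the questions. How high is its barrier? What do I mean by the barrier, when one saddle point can be quoted in several kinds of energy and at several levels? How far apart do those numbers stand?

I fix my ground before I quote anything: energies are given in electronic energy at ωB97M-V/def2-TZVP//B3LYP-D3(BJ)/def2-SVP in the gas phase and a barrier is counted from the separated molecules, unless something else is named. I write down the starting value: the step has a 12.6 kcal/mol barrier at ωB97M-V/def2-TZVP//B3LYP-D3(BJ)/def2-SVP in the gas phase, in electronic energy, above the separated molecules.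

Now I walk through the kinds of energy, one at a time, on this same saddle point. I switch on zero-point energy, and the step shows a 13.1 kcal/mol barrier at ωB97M-V/def2-TZVP//B3LYP-D3(BJ)/def2-SVP in the gas phase, in electronic energy with zero-point energy, above the separated molecules. The enthalpy of activation is the enthalpy of the saddle point minus the enthalpy of the separated molecules. I note a 12.8 kcal/mol barrier at ωB97M-V/def2-TZVP//B3LYP-D3(BJ)/def2-SVP in the gas phase, in enthalpy, above the separated molecules. The barrier, counted from the separated molecules, moves by 0.2 kcal/mol when enthalpy takes the place of electronic energy at B3LYP-D3(BJ)/def2-SVP in the gas phase: the two values count as about the same. Free energy comes now, with harmonic modes, and I note a 24.6 kcal/mol barrier at ωB97M-V/def2-TZVP//B3LYP-D3(BJ)/def2-SVP in the gas phase, in free energy (harmonic, 1 atm), above the separated molecules. The barrier, counted from the separated molecules, rises by 12.0 kcal/mol when free energy (harmonic, 1 atm) takes the place of electronic energy at B3LYP-D3(BJ)/def2-SVP in the gas phase. The low modes get their treatment next, and I note a 26.0 kcal/mol barrier at ωB97M-V/def2-TZVP//B3LYP-D3(BJ)/def2-SVP in the gas phase, in free energy (low modes after Grimme, 1 atm), above the separated molecules. The standard state is my final switch. With those low modes I arrive at a 24.1 kcal/mol barrier at ωB97M-V/def2-TZVP//B3LYP-D3(BJ)/def2-SVP in the gas phase, in free energy (low modes after Grimme, 1 M), above the separated molecules. With harmonic modes I arrive at a 22.7 kcal/mol barrier at ωB97M-V/def2-TZVP//B3LYP-D3(BJ)/def2-SVP in the gas phase, in free energy (harmonic, 1 M), above the separated molecules.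

That finishes the kinds of energy. I hold the geometries fixed and change the level. Level after level on the same structures (the saddle point and the minima on both sides, from B3LYP-D3(BJ)/def2-SVP), the barrier in electronic energy above the separated molecules in the gas phase reads 8.6 kcal/mol at B3LYP-D3(BJ)/def2-SVP, 13.0 kcal/mol at M06-2X/6-311+G(d,p), 11.0 kcal/mol at M06-2X/6-31G(d), 11.9 kcal/mol at ωB97X-D/6-311+G(d,p) and 12.6 kcal/mol at ωB97M-V/def2-TZVP. I take the gaps one by one. With B3LYP-D3(BJ)/def2-SVP as the reference, M06-2X/6-311+G(d,p)//B3LYP-D3(BJ)/def2-SVP gives a barrier, counted from the separated molecules, that is 4.4 kcal/mol higher, in electronic energy in the gas phase. Next, with B3LYP-D3(BJ)/def2-SVP as the reference, M06-2X/6-31G(d)//B3LYP-D3(BJ)/def2-SVP gives a barrier, counted from the separated molecules, that is 2.4 kcal/mol higher, in electronic energy in the gas phase. Then, with B3LYP-D3(BJ)/def2-SVP as the reference, ωB97X-D/6-311+G(d,p)//B3LYP-D3(BJ)/def2-SVP gives a barrier, counted from the separated molecules, that is 3.3 kcal/mol higher, in electronic energy in the gas phase.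

Where does the step lead? The step has a reaction energy of -18.2 kcal/mol at B3LYP-D3(BJ)/def2-SVP in the gas phase, in electronic energy, between the minima at the two ends of the path. It also has a reaction energy of -16.5 kcal/mol at ωB97M-V/def2-TZVP//B3LYP-D3(BJ)/def2-SVP in the gas phase, in electronic energy, between the minima at the two ends of the path.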